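A: Start with the drawn structures. In `C/[N:5]=[C:1](\C)[O:2][c:3]1ccc(OC)cc1` and `C/[N:5]=[C:1](\C)[O:2][c:3]1ccccc1` the ring carbon C3 carries O2, O2 is joined to C1, and C1 bears a methyl group and a double bond to N5, which carries a methyl group of its own.

B: And the one change?

A: The ring carbon opposite C3 bears a methoxy group in the first structure and a hydrogen in the second. That group sits on no atom that gains or loses a bond, and on no neighbour of one.

B: Which bonds have to change?

A: C3-N5 forms and C3-O2 breaks, while O2-C1 rises to a double bond and C1-N5 drops to a single bond. The ring moves from oxygen to nitrogen, and the step ends at `COc1ccc(N(C)C(C)=O)cc1` and `CC(=O)N(C)c1ccccc1`.

B: What could one foresee from those drawings alone?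

A: The forecaster pictured N5 attacking C3, with the ring having to accept electron density at that moment. The forecaster judged methoxy a strong donor into the ring. The para donor should oppose that incoming density, and it should also make the aryl oxygen a poorer leaving group. The forecaster expected the hydrogen member to have the lower barrier, and it guessed a figure for the gap.

B: Then the energies.

A: What follows is electronic energy at ωB97M-V/def2-TZVP on geometries from B3LYP-D3(BJ)/def2-SVP in the gas phase wherever nothing else is named, with each barrier counted from the reactant at its lowest located minimum. The blind forecast that the hydrogen member would have the lower barrier holds: the barrier in electronic energy above the reactant at its lowest located minimum at ωB97M-V/def2-TZVP//B3LYP-D3(BJ)/def2-SVP in the gas phase for the methoxy member, 44.2 kcal/mol, is higher than that for the hydrogen member, 41.1 kcal/mol.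

B: And the size of the gap?

A: The blind forecast of 3.0 kcal/mol for the gap by which the hydrogen member would lie below the other, both barriers taken in electronic energy above the reactant at its lowest located minimum at ωB97M-V/def2-TZVP//B3LYP-D3(BJ)/def2-SVP in the gas phase, came out 0.1 kcal/mol too small, which counts as a hit.

B: Put that as the effect of the one change in the structure.

A: With the para hydrogen replaced by methoxy, the barrier in electronic energy above the reactant at its lowest located minimum at ωB97M-V/def2-TZVP//B3LYP-D3(BJ)/def2-SVP in the gas phase of the methoxy member lies 3.1 kcal/mol above that of the hydrogen member.

B: The para group stands opposite C3. What do the two transition states show at the reacting bonds?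

A: The bonds to take are C3-N5, the one that forms, and then C3-O2, the one that breaks. By bond order is meant the Wiberg bond order in the IAO basis, at B3LYP-D3(BJ)/def2-SVP. The two members are about the same in the mean share of their change in bond order that the two forming and breaking bonds have made, the share of its change in bond order that C3-N5 has made, the share of its change in bond order that C3-O2 has made and the synchronicity, all at the transition state.

B: And the position of the saddle point along the path?

A: The transition state is central in both members.

B: Where does the step end in energy?

A: The reaction energy in electronic energy between the separate, relaxed molecules of the two sides at ωB97M-V/def2-TZVP//B3LYP-D3(BJ)/def2-SVP in the gas phase for the hydrogen member, -20.1 kcal/mol, and that for the methoxy member, -21.0 kcal/mol, are about the same.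

B: Is there a second pair of barriers to lay beside these?

A: The barrier in electronic energy above the reactant at its lowest located minimum at B3LYP-D3(BJ)/def2-SVP in the gas phase for the methoxy member, 43.3 kcal/mol, is higher than that for the hydrogen member, 40.8 kcal/mol.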